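`CC[C:4](CC)=[C:6]=O.CO[C:3]#[CH:2]`

Notes to self, on one ring closure with one varied position. The position is C4, which carries the same group twice, and the groups tried there are ethyl, oxazol-2-yl, cyanomethyl and fluoro.

The ethyl member as drawn: `CC[C:4](CC)=[C:6]=O.CO[C:3]#[CH:2]>>CC[C:4]1(CC)[C:6](=O)[C:3](OC)=[CH:2]1`. The partner in every member is `CO[C:3]#[CH:2]`, with the methoxy group on C3 and a hydrogen on C2. The other molecule has C4 doubly bonded to C6, and C6 doubly bonded to oxygen. Two bonds form in all four members: C4-C2 and C6-C3. Each joins an atom of one starting molecule to an atom of the other. C4-C6 drops to a single bond. C3-C2 is drawn triple on the left and double on the right. The product `CC[C:4]1(CC)[CH:2]=[C:3](OC)[C:6]1=O` holds a four-membered ring. C4, C6, C3 and C2 are its atoms; C6 keeps its oxygen, the methoxy group stays on C3, and both varied groups stay on C4.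

The other three starting molecules are `O=[C:6]=[C:4](c1ncco1)c1ncco1`, `N#CC[C:4](=[C:6]=O)CC#N` and `O=[C:6]=[C:4](F)F`. The variation sits directly on a reacting atom, one bond from C6. Sorting by what touches C4: three members attach through carbon, and the fluoro member attaches through fluorine. Among the three, ethyl and cyanomethyl both put a methylene on C4 and differ one atom further out, where ethyl ends in a methyl and cyanomethyl in a cyano group. The oxazol-2-yl member puts a ring carbon on C4, the one lying between the nitrogen and the oxygen of a five-membered ring.

Open questions: how high is the climb in each member, which new bond has come further at the transition state, how do the charges sit there, and what goes along with the barrier?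

Energies now. Here the level is ωB97M-V/def2-TZVP//B3LYP-D3(BJ)/def2-SVP in the gas phase, energies are told in electronic energy and a barrier is measured from the separated molecules, save where something else is named. In rising order of the barrier in electronic energy above the separated molecules at ωB97M-V/def2-TZVP//B3LYP-D3(BJ)/def2-SVP in the gas phase: the fluoro member, 6.8 kcal/mol; the oxazol-2-yl member, 21.8 kcal/mol, and the cyanomethyl member, 22.1 kcal/mol, about the same; the ethyl member, 26.3 kcal/mol. Across the four members the calculation has a range of 19.5 kcal/mol between the lowest and the highest value of the barrier in electronic energy above the separated molecules at ωB97M-V/def2-TZVP//B3LYP-D3(BJ)/def2-SVP in the gas phase in the series.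

Geometry and charges next. Charges are IAO charges and bond orders are Wiberg bond orders in the IAO basis, at B3LYP-D3(BJ)/def2-SVP. Which of the two new bonds has come further at the transition state? C6-C3 is further along than C4-C2 at the transition state of the ethyl member, and C6-C3 is further along than C4-C2 at the transition state of the oxazol-2-yl member. C6-C3 is further along than C4-C2 at the transition state of the cyanomethyl member, and at the transition state of the fluoro member, C6-C3 is further along than C4-C2.

What are the actual distances? In rising order of the length of C4-C2 at the transition state: the fluoro member, 2.71 Å, and the cyanomethyl member, 2.73 Å, and the oxazol-2-yl member, 2.73 Å, about the same; the ethyl member, 2.87 Å. The optimised structures have C6-C3 measuring 1.72 Å at the transition state of the ethyl member and C6-C3 measuring 1.71 Å at the transition state of the oxazol-2-yl member. The remaining two members have C6-C3 measuring 1.68 Å at the transition state of the cyanomethyl member and C6-C3 measuring 1.97 Å at the transition state of the fluoro member.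

Where on the path does each transition state stand? The transition state of the ethyl member is early, and the transition state of the oxazol-2-yl member is early. The transition state of the fluoro member is early, while the transition state of the cyanomethyl member is central.

Charges, one atom at a time, with the members as the contrast. C4 carries the varied groups. What charge does it hold at the transition state? In rising order of the charge on C4 at the transition state: the oxazol-2-yl member, -0.16 e; the cyanomethyl member, -0.08 e, and the ethyl member, -0.08 e, about the same; the fluoro member, 0.39 e. And its new partner C2? In rising order of the charge on C2 at the transition state: the fluoro member, -0.22 e, and the ethyl member, -0.20 e, about the same; the oxazol-2-yl member, -0.16 e, and the cyanomethyl member, -0.15 e, about the same. Does the charge on C2 go along with the barrier?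

Among the four members, in two of the four pairs that differ in both, the lower barrier in electronic energy above the separated molecules at ωB97M-V/def2-TZVP//B3LYP-D3(BJ)/def2-SVP in the gas phase goes with the more negative charge on C2 at the transition state, in the other two with the less negative: the two do not go one way together; in one further pair the barrier differs though that charge does not.

Last quantity: the reaction energy, one value per member. In rising order of the reaction energy in electronic energy between the separate, relaxed molecules of the two sides at ωB97M-V/def2-TZVP//B3LYP-D3(BJ)/def2-SVP in the gas phase: the fluoro member, -84.4 kcal/mol; the cyanomethyl member, -57.1 kcal/mol; the ethyl member, -53.5 kcal/mol; the oxazol-2-yl member, -48.9 kcal/mol. Does the reaction energy go along with the barrier here?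

Among the four members, in four of the five pairs that differ in both, the lower barrier in electronic energy above the separated molecules at ωB97M-V/def2-TZVP//B3LYP-D3(BJ)/def2-SVP in the gas phase goes with the lower reaction energy between the separate, relaxed molecules of the two sides, in the other one with the higher.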